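The forecaster could see the two structures, the bonds that change, the level and the medium; it could see no number of the calculation, neither an energy nor a length.

The step as drawn is `C[S@@:3]([CH2:2][CH:5]=[CH2:8])=[N:6]S(=O)(=O)C#N>>C[S:3][N:6](S(=O)(=O)C#N)[CH2:8][CH:5]=[CH2:2]`.

On the left, S3 carries a methyl group, the allyl chain through C2 and a double bond to N6, and N6 carries the cyanosulfonyl group. On the right, N6 carries S3, that same group and C8, while S3 keeps its methyl group. So C8-N6 forms and C2-S3 breaks, C8-C5 and S3-N6 drop to single bonds and C5-C2 rises to a double bond. The atoms that take part are C2, C5, C8, S3 and N6; the methyl group and the cyanosulfonyl group change no bond of their own as drawn.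

The step drawn here, read from left to right, is a [2,3] rearrangement of an allyl sulfilimine to an N-allyl sulfenamide.

What could be reasoned about the barrier from this alone? The forecaster reasoned that the cyanosulfonyl group would pull density away from N6 and make it a weaker nucleophile toward C8, which would push the barrier up. It reasoned that the same pull would also weaken the bond from S3 to the allyl group. The forecaster argued that a nitrogen with a sulfenyl and an alkyl group would be far more comfortable than a formally charge-separated sulfilimine. The forecaster inferred its figure for the barrier from the balance of these opposing effects.

And the geometry? The forecaster reasoned from the resting length of a carbon-sulfur bond at a sulfonium-like sulfur to place C2-S3. It reasoned from the length of the finished bond in the product to place C8-N6. The forecaster assumed that C2-S3 would be stretched beyond its resting value, while C8-N6 would still be long. It judged that bond breaking and bond making would be comparably advanced, so the transition state should be central.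

How many stages does the path have in the calculation? The path runs in one stage.

Where does the breaking bond stand at the saddle point? The calculation starts from C2-S3 at 1.88 Å at the reactant end of the path and arrives at C2-S3 at 2.45 Å at the transition state. The forecast of 2.35 Å for C2-S3 is 0.10 Å shorter than the calculated value and counts as a hit.

And the forming bond? Computed values for it are C8-N6 at 1.48 Å at the product end of the path and C8-N6 at 2.33 Å at the transition state. The forecast of 2.10 Å for C8-N6 is 0.23 Å shorter than the calculated value.

By bond order is meant the Wiberg bond order in the IAO basis, by charge the IAO charge, at B3LYP-D3(BJ)/def2-SVP. By that measure the saddle point has C8-N6 with a bond order of 0.25 at the transition state and C2-S3 with a bond order of 0.38. The allyl chain shows C5-C2 with a bond order of 1.44 and C8-C5 with a bond order of 1.53. C8-N6 stands at 26% of its change in bond order, and C2-S3 stands at 54% of its change in bond order. At the saddle point, bond breaking is thus further ahead of bond making than the forecaster expected in judging them comparably advanced. The same structure has a synchronicity of 0.65 at the transition state, and the two forming and breaking bonds have made 40% of their change in bond order on average at the transition state. As for where the saddle point stands on the path, the blind forecast that the transition state would be central holds: the saddle point is central.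

On the sequence of the two bonds, C2-S3 is further along than C8-N6 at the transition state, and along the path C2-S3 changes before C8-N6. The two carbon ends of the allyl chain open with -0.35 e on C2 at the reactant end of the path and -0.24 e on C8. Then come -0.25 e on C2 at the transition state and -0.19 e on C8.

What separates the two ends in energy? What follows is free energy (harmonic, 1 M) at ωB97M-V/def2-TZVP on geometries from B3LYP-D3(BJ)/def2-SVP in the gas phase, with each barrier counted from the minimum at the reactant end of the path, wherever nothing else is named. The step carries a -16.8 kcal/mol reaction energy in free energy (harmonic, 1 M) between the minima at the two ends of the path at ωB97M-V/def2-TZVP//B3LYP-D3(BJ)/def2-SVP in the gas phase.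

What does a continuum around the molecule do to the climb? At B3LYP-D3(BJ)/def2-SVP, in electronic energy, the SMD (solvation model based on density) continuum model of toluene in place of the gas phase raises the barrier, counted from the reactant at its lowest located minimum, by 1.8 kcal/mol. At B3LYP-D3(BJ)/def2-SVP, in electronic energy, the SMD (solvation model based on density) continuum model of acetonitrile in place of the gas phase raises the barrier, counted from the reactant at its lowest located minimum, by 3.7 kcal/mol.

What remains is the height of the barrier across the methods. One set of structures, the saddle point and the minima on both sides as optimised at B3LYP-D3(BJ)/def2-SVP, gives a barrier in free energy (harmonic, 1 M) above the minimum at the reactant end of the path in the gas phase of 10.3 kcal/mol at B3LYP-D3(BJ)/def2-SVP, 13.5 kcal/mol at B3LYP-D3(BJ)/def2-TZVP, 15.2 kcal/mol at M06-2X/6-311+G(d,p), 16.2 kcal/mol at ωB97X-D/6-311+G(d,p) and 19.9 kcal/mol at ωB97M-V/def2-TZVP. The blind forecast of 22.0 kcal/mol for the barrier in free energy (harmonic, 1 M) above the minimum at the reactant end of the path at ωB97M-V/def2-TZVP//B3LYP-D3(BJ)/def2-SVP in the gas phase lies 2.1 kcal/mol over the calculated value.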